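A forecaster could see the drawn structures, the list of changing bonds, the level, the medium and what was asked. No number of the calculation was in view. The reaction is `Cl[C:1]1=[CH:2][CH2:4][N:3]=[N:5][C@@H:9]1c1ccccc1>>Cl/[C:1]([CH:2]=[CH2:4])=[CH:9]\c1ccccc1.[N:3]#[N:5]`. The step drawn here, read from left to right, is a retro-Diels-Alder loss of dinitrogen from a 3,6-dihydropyridazine to a diene.

The ring of `Cl[C:1]1=[CH:2][CH2:4][N:3]=[N:5][C@@H:9]1c1ccccc1` has six atoms. C1 bears the chlorine and is double-bonded to C2, C4 is a methylene carbon, N3 and N5 are joined by a double bond, and C9 carries the phenyl group and one hydrogen. C4-N3 and C9-N5 break, and N3 and N5 leave as `N#N`. The four-carbon chain stays behind as `[CH2:4]=[CH:2]/[C:1](Cl)=[CH:9]/c1ccccc1`. In it, C4-C2 and C1-C9 rise to double bonds and C2-C1 drops to a single bond.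

The forecaster reasoned that the driving force should be large because the nitrogen-nitrogen double bond would become the triple bond of a free and extremely stable small molecule. It also reasoned that the carbon fragment would gain conjugation with the phenyl ring and the chlorine-bearing alkene. The forecaster inferred that so large a driving force should place the transition state early on the path. The phenyl group was expected to bring the barrier down from what an unsubstituted ring would require. The forecaster argued that the two breaking bonds would differ. Partial radical or cationic character at C9 was thought to spread into the phenyl ring as the bond to N5 stretched, while C4 would have no such help. The chlorine on C1 was expected to help stabilise electron density developing on the neighbouring carbon framework. The forecaster concluded that both bonds should be clearly stretched at the transition state, with C9-N5 stretched noticeably further than C4-N3.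

For the energies, barriers are counted from the minimum at the reactant end of the path; unless something else is named they are given in electronic energy, in the gas phase, at ωB97X-D/def2-TZVP//B3LYP-D3(BJ)/def2-SVP. The path has a single stage. The step as a whole comes with a reaction energy in electronic energy between the minima at the two ends of the path at ωB97X-D/def2-TZVP//B3LYP-D3(BJ)/def2-SVP in the gas phase that comes to -37.8 kcal/mol. The climb to the saddle point is a barrier in electronic energy above the minimum at the reactant end of the path at ωB97X-D/def2-TZVP//B3LYP-D3(BJ)/def2-SVP in the gas phase that comes to 11.0 kcal/mol. The blind forecast of 24.0 kcal/mol for the barrier in electronic energy above the minimum at the reactant end of the path at ωB97X-D/def2-TZVP//B3LYP-D3(BJ)/def2-SVP in the gas phase was 13.0 kcal/mol too high.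

The geometry comes next, beginning at the methylene end of the ring. There the optimised structures have a C4-N3 distance of 1.50 Å at the reactant end of the path and a C4-N3 distance of 1.70 Å at the transition state. The forecast of 2.02 Å for C4-N3 was 0.32 Å too long. On the side of the phenyl group, the path has a C9-N5 distance of 1.53 Å at the reactant end of the path and a C9-N5 distance of 1.92 Å at the transition state. The forecast of 2.26 Å for C9-N5 was 0.34 Å too long. C9-N5 at the transition state, 1.92 Å, is longer than C4-N3, 1.70 Å.

Lengths give one view of the saddle point, and electron counts give another. The bond orders are of Wiberg's kind, in the IAO basis and the charges are IAO charges, at B3LYP-D3(BJ)/def2-SVP. The two breaking bonds carry a C4-N3 bond order of 0.69 at the transition state and a C9-N5 bond order of 0.53. In the chain and the nitrogen pair, the computed structure has a C4-C2 bond order of 1.21, a C1-C9 bond order of 1.23 and an N5-N3 bond order of 2.32. For C2-C1 there is a C2-C1 bond order of 1.58. How far along the path does this structure stand? C4-N3 stands at 28% of its change in bond order, and C9-N5 stands at 42% of its change in bond order. On average the two breaking bonds stand at 35% of their change in bond order. The blind forecast that the transition state would be early holds: the transition state is early.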